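Study notes on one step, drawn with its labels: `CC/[CH:2]=[N+:4](\C)[CH2-:9].C[C:5]#[C:1]CO>>CC[C@H:2]1[N:4](C)[CH2:9][C:1](CO)=[C:5]1C`. The forecaster's first thought on seeing these structures was that the unit of C2, N4 and C9 would be very reactive, since it would carry no stabilizing acceptor.

The step drawn here, read from left to right, is a 1,3-dipolar cycloaddition of an azomethine ylide to an alkyne.

Partner A is `[CH2-:9]/[N+:4](C)=[CH:2]/CC`, which bears C2, N4 and C9, and partner B is `C[C:5]#[C:1]CO`, which bears C1 and C5.

Reading the drawing: two new bonds form, C2-C5 and C9-C1. They close a five-membered ring of N4, C2, C5, C1 and C9. In the product C5 and C1 are joined by a double bond, the C2-N4 double bond has become single, C5 bears a methyl group, C1 a hydroxymethyl group, C2 an ethyl group and N4 a methyl group.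

Back to the forecast. Partner B should be only weakly polarized by its two groups. The forecaster reasoned that this pairing would have a moderate electronic barrier. The forecaster argued that joining two molecules into one would add an entropy cost on top of that.

The forecaster judged that the two new bonds would be unequally advanced. The forecaster reasoned that the unsubstituted methylene end C9 would be more exposed than C2 with its ethyl group, and that it would carry more of the negative charge. The forecaster assumed a slight withdrawing pull from the hydroxymethyl group on C1. C9-C1 should therefore be the shorter, more developed bond, and C2-C5 should be the longer one, between what the forecaster mistook for the two more substituted centres (C5 is in fact no more substituted than C1). The forecaster concluded that an unstabilized partner A and a strongly exothermic ring closure would give a transition state resembling the separated reactants, and that it would be early.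

Now the calculation. Here the level is PBE0-D3(BJ)/def2-TZVP//B3LYP-D3(BJ)/def2-SVP in the gas phase, energies are told in free energy (low modes after Grimme, 1 M) and a barrier is measured from the separated molecules, save where something else is named. For the step as a whole the calculation has a reaction energy of -75.0 kcal/mol in free energy (low modes after Grimme, 1 M) between the separate, relaxed molecules of the two sides at PBE0-D3(BJ)/def2-TZVP//B3LYP-D3(BJ)/def2-SVP in the gas phase. The climb comes out as a 10.2 kcal/mol barrier in free energy (low modes after Grimme, 1 M) above the separated molecules at PBE0-D3(BJ)/def2-TZVP//B3LYP-D3(BJ)/def2-SVP in the gas phase. The blind forecast of 20.0 kcal/mol for the barrier in free energy (low modes after Grimme, 1 M) above the separated molecules at PBE0-D3(BJ)/def2-TZVP//B3LYP-D3(BJ)/def2-SVP in the gas phase came out 9.8 kcal/mol too high.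

Next the frontier orbitals. Partner A shows the HOMO of partner A at -4.0 eV at B3LYP-D3(BJ)/def2-SVP and the LUMO of partner A at 0.0 eV at B3LYP-D3(BJ)/def2-SVP. Partner B shows the HOMO of partner B at -7.0 eV at B3LYP-D3(BJ)/def2-SVP and the LUMO of partner B at 0.7 eV at B3LYP-D3(BJ)/def2-SVP. Across the two partners, the gap from the HOMO of partner B to the LUMO of partner A at B3LYP-D3(BJ)/def2-SVP, 6.9 eV, is larger than the gap from the HOMO of partner A to the LUMO of partner B at B3LYP-D3(BJ)/def2-SVP, 4.7 eV.

On to the geometry of the saddle point, beginning with the forming bond on the methylene end. The optimised structure has a C9-C1 distance of 2.54 Å at the transition state. The forecast of 2.20 Å for C9-C1 came out 0.34 Å too short. The bond on the ethyl-bearing end comes with a C2-C5 distance of 2.60 Å. The forecast of 2.40 Å for C2-C5 came out 0.20 Å too short. Side by side, C9-C1 at the transition state, 2.54 Å, is shorter than C2-C5, 2.60 Å. At the close of the path the two new bonds reach a C9-C1 distance of 1.52 Å at the product end of the path and a C2-C5 distance of 1.53 Å.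

A note on terms for what comes next: by bond order is meant the Wiberg bond order in the IAO basis, by charge the IAO charge, at B3LYP-D3(BJ)/def2-SVP. Charge flow is the simple part: partner A has given up 0.13 e of charge at the transition state, and partner B has taken up 0.13 e of charge at the transition state. At the methylene end the calculation pairs -0.39 e on C9 at the reactant end of the path with -0.33 e on C9 at the transition state. At the ethyl-bearing end it pairs -0.21 e on C2 at the reactant end of the path with -0.15 e on C2 at the transition state.

Among the bonds already present, the saddle point carries a bond order of 1.35 for C2-N4, a bond order of 1.33 for C9-N4 and a bond order of 2.60 for C5-C1. For the forming pair, the bond order of C2-C5 at the transition state, 0.16, and that of C9-C1, 0.17, are about the same. In terms of progress, C2-C5 stands at 15% of its change in bond order at the transition state, and C9-C1 stands at 16% of its change in bond order. On average the two forming bonds stand at 16% of their change in bond order. C9-C1 and C2-C5 are about equally far along at the transition state. Seen from end to end, the path has a single stage. On the look of the saddle point, the blind forecast that the transition state would be early holds: the saddle point is early.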